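`C[C:2]#[N+:4][O-:9].O=C1C=C(Cl)C(=O)[CH:8]=[CH:3]1`

Bonds to make: C2-C8 forms and O9-C3 forms. Nothing is cut outright. I write the partners down. One is `C[C:2]#[N+:4][O-:9]`, a short chain with a methyl group on C2, a triple bond from C2 to N4, a positive formal charge on N4 and a negative one on O9. The other is `O=C1C=C(Cl)C(=O)[CH:8]=[CH:3]1`, a six-membered ring with two carbonyl groups and two ring double bonds. One of these double bonds carries the chlorine. The other is C8-C3, with a hydrogen at each end. That is the one that reacts.

Now the bookkeeping. C2 bonds to C8. O9 bonds to C3. C2-N4 drops to a double bond. C8-C3 drops to a single bond. The product is `C[C:2]1=[N:4][O:9][C@H:3]2C(=O)C=C(Cl)C(=O)[C@@H:8]12`, a new five-membered ring fused to the old six-membered one along C8-C3. At the saddle point the reacting atoms C2, N4, O9, C3 and C8 form a ring of five atoms.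

I commit to that as the step. Next I need energies, and a convention for them. Here energies are given in electronic energy at B3LYP-D3(BJ)/def2-SVP in the gas phase, unless something else is named, and a barrier is counted from the separated molecules. The geometries come from that level too, the saddle point and the minima on both sides; every other level is a single point on them.

How high is the barrier at the geometry's own level? The optimised structures yield a barrier of 3.1 kcal/mol in electronic energy above the separated molecules at B3LYP-D3(BJ)/def2-SVP in the gas phase. And what does the ring closure release there? I find a -34.2 kcal/mol reaction energy in electronic energy between the separate, relaxed molecules of the two sides at B3LYP-D3(BJ)/def2-SVP in the gas phase.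

Now I keep the basis set and change the functional. What comes out for the barrier? The single points give a barrier of 6.8 kcal/mol in electronic energy above the separated molecules at ωB97X-D/def2-SVP//B3LYP-D3(BJ)/def2-SVP in the gas phase. As a shift, going from B3LYP-D3(BJ)/def2-SVP to ωB97X-D/def2-SVP//B3LYP-D3(BJ)/def2-SVP, in electronic energy in the gas phase, raises the barrier, counted from the separated molecules, by 3.7 kcal/mol. The reaction energy there is a -40.6 kcal/mol reaction energy in electronic energy between the separate, relaxed molecules of the two sides at ωB97X-D/def2-SVP//B3LYP-D3(BJ)/def2-SVP in the gas phase.

Then I stay with that functional and take the other basis set. Which barrier now? This calculation has a barrier of 10.5 kcal/mol in electronic energy above the separated molecules at ωB97X-D/def2-TZVP//B3LYP-D3(BJ)/def2-SVP in the gas phase. For the two sides it has a -36.6 kcal/mol reaction energy in electronic energy between the separate, relaxed molecules of the two sides at ωB97X-D/def2-TZVP//B3LYP-D3(BJ)/def2-SVP in the gas phase. Against the geometry's own level, going from B3LYP-D3(BJ)/def2-SVP to ωB97X-D/def2-TZVP//B3LYP-D3(BJ)/def2-SVP, in electronic energy in the gas phase, raises the barrier, counted from the separated molecules, by 7.4 kcal/mol.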